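Start with the two molecules as drawn. The first is `N#C[c:7]1[cH:1][cH:9]o[cH:3]1`, a five-membered ring holding one oxygen, with a cyano group on C7. C3 and C9 are the two ring carbons next to the oxygen; C3 is also the neighbour of the cyano-bearing C7, while C9 is joined to C1. The second is `NC(=O)[CH:8]=[CH2:6]`, in which C8 carries the primary amide group and C6 is a plain methylene end. In the product `N#C[C:7]1=[CH:1][C@H:9]2O[C@@H:3]1[CH2:6][C@H:8]2C(N)=O` two bonds are new: C9-C8 forms and C3-C6 forms. C9-C1 drops to a single bond, C7-C3 drops to a single bond, C8-C6 drops to a single bond, and C1-C7 rises to a double bond. The ring oxygen ends up as a bridge between C3 and C9. At the transition state the reacting atoms form a ring of six atoms, and the approach is endo.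

How high is the climb to that saddle point? And which number is meant by "the barrier", when one saddle point can be quoted in several ways?

A convention comes before any number: unless something else is named, an energy here is an electronic energy at ωB97M-V/def2-TZVP on geometries from B3LYP-D3(BJ)/def2-SVP in the gas phase, and a barrier is counted from the separated molecules. On that footing the calculation gives an 18.6 kcal/mol barrier in electronic energy above the separated molecules at ωB97M-V/def2-TZVP//B3LYP-D3(BJ)/def2-SVP in the gas phase.

Next comes a walk through the kinds of energy. Zero-point energy is the vibrational energy that a molecule keeps even at absolute zero. With it included, the computed value is a 20.2 kcal/mol barrier in electronic energy with zero-point energy above the separated molecules at ωB97M-V/def2-TZVP//B3LYP-D3(BJ)/def2-SVP in the gas phase. The enthalpy version is a 19.4 kcal/mol barrier in enthalpy above the separated molecules at ωB97M-V/def2-TZVP//B3LYP-D3(BJ)/def2-SVP in the gas phase. What does the free energy look like? In the plain harmonic treatment the result is a 33.3 kcal/mol barrier in free energy (harmonic, 1 atm) above the separated molecules at ωB97M-V/def2-TZVP//B3LYP-D3(BJ)/def2-SVP in the gas phase. With the low vibrations handled in the other way, the same saddle point shows a 33.8 kcal/mol barrier in free energy (low modes after Grimme, 1 atm) above the separated molecules at ωB97M-V/def2-TZVP//B3LYP-D3(BJ)/def2-SVP in the gas phase. Changing the standard state of that last figure leads to a 32.0 kcal/mol barrier in free energy (low modes after Grimme, 1 M) above the separated molecules at ωB97M-V/def2-TZVP//B3LYP-D3(BJ)/def2-SVP in the gas phase.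

The other choice is the starting point of the count. From where else can the climb be counted? Back in the bare electronic energy, the second reading yields a 22.9 kcal/mol barrier in electronic energy above the complex of the two partners at ωB97M-V/def2-TZVP//B3LYP-D3(BJ)/def2-SVP in the gas phase. For the free energy from the same starting point, the optimised structures lead to a 25.5 kcal/mol barrier in free energy (low modes after Grimme, 1 atm) above the complex of the two partners at ωB97M-V/def2-TZVP//B3LYP-D3(BJ)/def2-SVP in the gas phase. How far apart do the two zeros lie at the level of the geometries themselves? There, counted from the complex of the two partners the barrier in electronic energy at B3LYP-D3(BJ)/def2-SVP in the gas phase is 6.0 kcal/mol higher than counted from the separated molecules. One caution: in a basis of this size each partner borrows the other's basis functions once the two are close, which lowers the complex and the transition state by a few kcal/mol against the separated molecules (basis-set superposition).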